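Which bonds have to be made and broken between the named atoms of `C[C:7](O)=[O:5].C#[C:2][CH:6](C)[CH3:9]>>C[CH:6]=[CH2:9].C#[C:2][C:7](C)(O)[OH:5]`? Sorted by what happens to the bonds, this step stands with steps that start from two molecules, from a public data set, recomputed alike, in which likewise a carbon-carbon bond forms, a hydrogen-oxygen bond forms, a carbon-carbon bond breaks, a carbon-hydrogen bond breaks, a carbon-carbon single bond becomes a double bond and a carbon-oxygen double bond becomes a single bond. The class takes in which changing bonds share an atom and leaves out all else in a structure; in size the members go up to 10 non-hydrogen atoms.

What do you have on the left? One molecule is acetic acid: C7 is its carboxyl carbon, and it carries a methyl group and a hydroxyl group beside its double bond to O5. The partner is a terminal alkyne. C2 is the inner carbon of the triple bond, joined by a single bond to C6. C6 carries one hydrogen and two methyl groups; one of these methyl groups is C9, and H9 is one of its hydrogens.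

What changes? C2-C7 forms and H9-O5 forms, while C6-C2 breaks and C9-H9 breaks. C6-C9 rises to a double bond, and C7-O5 drops to a single bond. How large is the ring at the saddle point? There the reacting atoms form a ring of six atoms, with H9 as one of them.

What is new on the right? One product is propene. The other is a geminal diol, in which C7 now bears an ethynyl group through C2, a methyl group and two hydroxyl groups, one of them made of O5 and H9.

On geometries from B3LYP-D3(BJ)/def2-SVP throughout: electronic energies in the gas phase, with barriers from the separated molecules. -6.8 kcal/mol: by so much this step's barrier moves from B3LYP/def2-SVP, 84.1 kcal/mol, to B3LYP-D3(BJ)/def2-SVP, 77.3 kcal/mol. Of its class 48 steps are computed alike: for them that move has a median of -7.3 kcal/mol, and eight of ten lie between -8.4 kcal/mol and -6.2 kcal/mol: this step lies inside that span. For a next step of this class computed alike, add the class's median to its barrier at B3LYP/def2-SVP and allow 1.1 kcal/mol either way for the barrier at B3LYP-D3(BJ)/def2-SVP: it held in eight of ten or more of these steps. Taken as it is, this step's barrier at B3LYP/def2-SVP misses the one at B3LYP-D3(BJ)/def2-SVP by 6.8 kcal/mol; adding the median gives 76.8 kcal/mol and leaves 0.5 kcal/mol: within the allowance. This step is itself among the 48 steps counted.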